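As drawn in `C[S@@:5]([CH2:1][CH3:9])=[N:3]S(=O)(=O)c1cccc(F)c1>>[CH2:9]=[CH2:1].C[S:5][NH:3]S(=O)(=O)c1cccc(F)c1`, the sulfur S5 is a stereocentre with three substituents: a methyl group, an ethyl group attached through its methylene carbon C1, and the nitrogen N3, to which it is drawn with a double bond. The terminal carbon of the ethyl group is C9, and one of the three hydrogens on it is here called H9. N3 bears no hydrogen in the starting molecule; its other substituent is a sulfonyl group. The sulfonyl sulfur holds two oxygens and a benzene ring, and that ring has a fluorine meta to the sulfonyl group. The reacting atoms make up a chain: N3 is bonded to S5, S5 to C1, C1 to C9 and C9 to H9. In this step one molecule gives two. The nitrogen N3 takes H9 from the terminal carbon: H9-N3 forms and H9-C9 breaks. C1-S5 breaks in the same step, and C9-C1 rises to a double bond, with the two carbons leaving as ethene. In the other product the link between S5 and N3 is drawn single, and N3 now bears the former H9.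

For this reaction's class there is a card (the numbers of one class's reactions, counted together), made from 40 reactions that we computed ourselves; as drawn, each is a syn elimination of a sulfilimine over five centres, the nitrogen taking the beta hydrogen, giving an alkene and a sulfenamide; all of them start from an N-acylsulfilimine with an ethyl group or a tert-butyl group on sulfur, or an N-sulfonylsulfilimine with an ethyl group or a tert-butyl group on sulfur. Energies are electronic energies at ωB97M-V/def2-TZVP//B3LYP-D3(BJ)/def2-SVP in the gas phase; a barrier counts from the minimum at the reactant end of the path. 33.9 kcal/mol is the card's median barrier, and 30.0 kcal/mol to 35.7 kcal/mol holds eight of ten of its barriers. The card checks itself: one member is left out and estimated by the median of the rest, and so each in turn; the mean miss is 1.7 kcal/mol, and for 70% of the members the estimate comes within two kcal/mol. Without this reaction in the count the card's median, its estimate, is 33.7 kcal/mol. Computed, this reaction's barrier comes to 34.2 kcal/mol. That lies inside the span of the card's middle eight tenths. At 0.5 kcal/mol too low, the estimate's miss is smaller than the card's mean error of 1.7 kcal/mol. At the saddle point, H9-N3 spans 1.40 Å to 1.47 Å over the card's middle eight tenths, is estimated at 1.43 Å and calculated at 1.43 Å; H9-C9 spans 1.25 Å to 1.30 Å over the card's middle eight tenths, is estimated at 1.28 Å and calculated at 1.28 Å; C1-S5 spans 2.39 Å to 2.55 Å over the card's middle eight tenths, is estimated at 2.41 Å and calculated at 2.41 Å.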